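What barrier does the step `[NH2+:1]([C@@H](/C=C(/C[C@@H](C(O)=O)N)Cl)C(O)=O)[C@:10](OC(C)(C)C)(Oc1ccccc1)[O-:8].c1[c:9]([nH:6]ccc1)=[O:2]>>N[C@H](C(=O)O)C/C(=C/[C@H]([NH:1][C@@:10](OC(C)(C)C)([OH:8])Oc1ccccc1)C(=O)O)Cl.c1cc[n:6][c:9](c1)[OH:2]` face, and what do N1-H1 and H1-O2 measure at its transition state?

The forecaster reasoned that the separated charges on O8 and N1 of the substrate would be very costly. It expected the alkoxide oxygen O8 to be a strong base. It judged N1 to be a strong acid and expected the adjacent substituents to strengthen it. The forecaster pictured the pyridone as a shuttle between these two sites. Its ring nitrogen N6 should hand H6 to O8, and its oxygen O2 should take H1 from N1. Neutralising the charge pair was expected to release much energy, even after paying for the less favourable tautomer on the product side. The forecaster concluded that the step should be strongly downhill. The forecaster argued that such a step should have an early transition state and that its barrier should stay down.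

For the two protons, O8 was thought to pull H6 first, since the forecaster judged it the strongest base present. The forecaster reasoned that growing negative charge on O2 would then strip H1 from N1. Because the transition state should be early, H1 should sit closer to N1 than to O2. The forecaster pictured N1-H1 stretched beyond its usual length. It pictured H1-O2 as a compact and nearly linear contact.

The drawing itself fixes the bonds in play. In the substrate C10 carries O8, N1, a tert-butoxy group and a phenoxy group, with a negative formal charge on O8 and a positive one on N1. In the pyridone H6 is bonded to N6, and O2 is double-bonded to C9. In the products the former H6 is bonded to O8, the former H1 is bonded to O2, and both formal charges are gone. O8-H6 and H1-O2 form; N1-H1 and N6-H6 break.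

The step is a proton relay by way of 2-pyridone which converts a zwitterionic tetrahedral adduct into the neutral form.

Behind energies and structures stands a neural network potential named OrbMol v2.

Barriers count from the minimum at the start of the path, as gas-phase electronic energy, if nothing else is said; in that minimum the molecules form one complex.

For the energy balance, the calculation returns a -3.8 kcal/mol reaction energy from start to end of the path, where the products remain together as one complex. The step itself faces a barrier of 5.3 kcal/mol. The blind guess of 2.0 kcal/mol for the barrier ended up 3.3 kcal/mol too low. The path started from one starting conformer.

Now the geometry. The proton H6 belongs to N6 on the reactant side and to O8 on the product side. The reactant side has an N6-H6 distance of 1.05 Å at the path's reactant end, and the transition state has an N6-H6 distance of 1.13 Å in the transition structure. On the oxygen side of this proton, the product side has O8-H6 of length 0.99 Å at the path's product end, and the transition state has O8-H6 of length 1.40 Å at the saddle point.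

The bond orders are of Wiberg's kind, computed with GFN2-xTB. For H6 the computed saddle point has an N6-H6 bond order of 0.64 at the transition state beside an O8-H6 bond order of 0.24. Around the two protons the same structure has a C10-O8 bond order of 1.20 and an O2-C9 bond order of 1.31. For H1 it has an N1-H1 bond order of 0.41 and an H1-O2 bond order of 0.46. H1 is thus further along than H6, so the guess that O8 pulls H6 first did not hold.

The proton H1 belongs to N1 on the reactant side and to O2 on the product side. The reactant side has N1-H1 at 1.05 Å in the path's first minimum, and the transition state has N1-H1 measuring 1.32 Å in the transition structure. The guess of 1.17 Å for N1-H1 was 0.15 Å too short. On the oxygen side, the product side has H1-O2 measuring 0.99 Å in the path's last minimum, and the transition state has H1-O2 measuring 1.19 Å in the transition structure. The guess of 1.36 Å for H1-O2 proved 0.17 Å too long. The potential stands in for ωB97M-V in def2-TZVPD. To match DFT on steps of this kind, the energy of the saddle point was lowered by three tenths of a kcal/mol.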